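`CS[C:1](=[S:9])[O:8][C@@:2]1(c2cccnc2)CC[CH2:3]1`

A: On C2 sit the pyridine ring and O8, and C2 is a member of a four-membered carbon ring. Next to it in that ring stands C3, which carries H3. O8 is bonded to C1, and C1 bears the thione sulfur S9 and a methylthio group.

B: Write the step out for me.

A: As drawn: `CS[C:1](=[S:9])[O:8][C@@:2]1(c2cccnc2)CC[CH2:3]1>>CS[C:1]([SH:9])=[O:8].c1cncc([C:2]2=[CH:3]CC2)c1`. As drawn, from left to right, this step is a Chugaev elimination.

B: Which bonds have to change?

A: H3-S9 forms, while H3-C3 and C2-O8 break. C3-C2 rises to a double bond, O8-C1 rises to a double bond, and C1-S9 drops to a single bond. The reacting atoms form a ring of six atoms at the transition state.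

B: What would one expect from these structures alone?

A: The forecaster reasoned that the tertiary centre C2 would carry positive charge and that its pyridine ring would help through conjugation. The forecaster reasoned that C2-O8 would start to stretch first and that the hydrogen transfer to S9 would lag. The forecaster expected a single stage with no intermediate. The forecaster also expected a central transition state.

B: And the height of the barrier?

A: The forecaster reasoned that the substituted centre and the soft sulfur base would lower the barrier.

B: Then on to the calculation. What are the terms?

A: Unless something else is named, barriers are counted from the minimum at the reactant end of the path and given in electronic energy, in the gas phase, at B3LYP-D3(BJ)/def2-SVP. Bond orders are Wiberg bond orders in the IAO basis.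

B: Where do H3-S9, H3-C3 and C2-O8 stand partway along the path?

A: 24% of the way along the stretch of the path in which the bonds change, the electronic energy at B3LYP-D3(BJ)/def2-SVP in the gas phase lies 20.1 kcal/mol above the minimum at the reactant end of the path; H3-S9 measures 2.29 Å (bond order 0.06), H3-C3 measures 1.11 Å (0.87), C2-O8 measures 1.90 Å (0.48).

B: Where does the transition state lie?

A: The transition state is reached at 52% of the stretch of the path in which the bonds change. The blind forecast that the transition state would be central does not hold: early or late is judged here by the bond orders: on average the three forming and breaking bonds have come 39% of their way at the transition state (early under 40%, late over 60%), which makes it early; the place on the way, in per cent of the stretch, is a second measure.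

B: Do the bonds change together or one after the other?

A: The blind forecast that C2-O8 would change before H3-S9 along the path holds: along the path C2-O8 changes before H3-S9. C2-O8 reaches half of its change at 29% of the stretch of the path in which the bonds change, and H3-S9 reaches half of its change at 80% of that stretch. Along the path H3-C3 and H3-S9 change together.

B: How many stages does the path have?

A: The blind forecast that the path would run in one stage holds: the path runs in one stage.

B: How high is the climb?

A: The calculation gives a 33.0 kcal/mol barrier at ωB97M-V/def2-TZVP//B3LYP-D3(BJ)/def2-SVP in the gas phase, in electronic energy, above the minimum at the reactant end of the path. Next to it stands a 24.0 kcal/mol barrier at B3LYP-D3(BJ)/def2-SVP in the gas phase, in electronic energy, above the minimum at the reactant end of the path. The blind forecast of 30.0 kcal/mol for the barrier in electronic energy above the minimum at the reactant end of the path at B3LYP-D3(BJ)/def2-SVP in the gas phase lies 6.0 kcal/mol over the calculated value.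

B: How do H3-S9, H3-C3 and C2-O8 stand at the close of the stretch?

A: 100% of the way along the stretch of the path in which the bonds change, the electronic energy at B3LYP-D3(BJ)/def2-SVP in the gas phase lies 9.8 kcal/mol above the minimum at the reactant end of the path; H3-S9 measures 1.36 Å (bond order 0.89), H3-C3 measures 1.92 Å (0.06), C2-O8 measures 2.59 Å (0.01). From the point at 100% of that stretch the energy has 8.8 kcal/mol yet to fall to the minimum at the product end of the path. The step has a reaction energy of 1.0 kcal/mol at B3LYP-D3(BJ)/def2-SVP in the gas phase, in electronic energy, between the minima at the two ends of the path.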